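Start with what stays the same on both sides of this step, and keep your eye on the metal: `[Pd+:4](<-[P:6](C1CCCCC1)(C1CCCCC1)C1CCCCC1)([c:2]1nc2oc([C@@H](OC(Nc3ccccc3)=O)C)c(C)n2n1)<-[OH:5][B-:1]([c:3]1cccs1)(O)O>>[Pd:4]([c:2]1nc2oc(c(C)n2n1)[C@@H](OC(Nc1ccccc1)=O)C)([c:3]1cccs1)(<-[OH:5][B:1](O)O)<-[P:6](C1CCCCC1)(C1CCCCC1)C1CCCCC1`

Look first at the group on Pd4 through C2. It is a fused pair of aromatic rings holding nitrogen and oxygen, with a methyl group on one ring. On the neighbouring ring carbon sits a stereocentre bearing a methyl group and a carbamate whose nitrogen carries a phenyl ring. All of this comes through the step untouched. Pd4 carries tricyclohexylphosphine through P6. The arrow from O5 to Pd4 also appears on both sides, and O5 stays attached to B1.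

Now, what differs? At the outset B1 is a negatively charged boronate, attached to a thiophene ring through C3 and to O5 and its hydroxyl groups. At the finish B1 carries no charge and holds oxygen atoms alone. Which event is this? The step is an aryl transfer from boron to palladium (a transmetalation). The migrating group is the thiophene ring. The bond Pd4-C3 is completed, and C3-B1 is lost. The energies and geometries were taken from the neural network potential OrbMol v2.

The drawing leaves some questions open, and you can take them in order. Where does C3 sit before anything happens? C3 already touches Pd4 at the start, though the drawing shows no bond between the two. The angle Pd4-C3-B1 is 87° at the outset and 79° at the top. How do the groups around the metal lie at the saddle? At the top the four atoms on Pd4 pair off, C3 across from P6 and O5 across from C2.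

How far has the thiophene ring travelled? Pd4-C3 reads 2.13 Å at the top, against 2.35 Å at the outset and 2.03 Å at the finish. At the outset C3-B1 is 1.65 Å, at the top 2.03 Å. And what is boron doing meanwhile? B1-O5 measures 1.47 Å at the top, against 1.54 Å at the outset and 1.40 Å at the finish. The sum of the three oxygen-boron-oxygen angles at B1 goes from 330° at the outset to 343° at the top and to 360° at the finish. What about the atoms that stay on the metal? Pd4-C2 passes from 1.94 Å at the outset to 1.95 Å at the top and to 1.95 Å at the finish. The potential stands in for ωB97M-V with def2-TZVPD. Pd4-O5 passes from 2.14 Å at the outset to 2.17 Å at the top.

What does all of this cost you? Only this step of the coupling was computed, starting from the bound boronate. Keep that frame in mind as you read the energies. Energies are gas-phase electronic energy, measured from the starting minimum. The path passes through a saddle point 11.4 kcal/mol above the start. The barrier belongs to a single initial conformer. And where does it end? The end lies 3.2 kcal/mol below the start. That leaves 14.6 kcal/mol for the reverse step.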